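Notes to self on the carbon shift in `[H]/N=[C:2](N)/[C:6](=N\[H])[C:4](/O)=[CH:1]/C>>[H]/N=[C:2](\N)[CH:1](C)[C:4](O)=[C:6]=N`.

On seeing the structures, the forecaster thought of a shift of a carbon substituent across a three-atom fragment. What the drawings show is plain enough. C2 carries an amino group and an imine nitrogen, and in the reactant it is bonded to C6, the imine carbon. C6 is bonded to C4, which bears the hydroxyl group, and C4 is doubly bonded to C1, which bears the methyl group. In the product C2 is attached to C1. The bond C2-C1 forms and C6-C2 breaks. C4-C1 drops to a single bond and C4-C6 rises to a double bond, while C6 keeps its double bond to nitrogen.

Now the reasoning toward the barrier. The forecaster argued that a four-centre arrangement should give poor overlap of the migrating carbon with both ends at once. It reasoned that the two nitrogens on C2 could let the migrating unit carry some positive charge, and that the oxygen-bearing fragment could carry the matching negative charge. The forecaster thought that the hydroxyl group and the imine nitrogen would both help to hold that negative charge, so that the cost should come out below that of a plain alkyl shift. It still expected a costly step, since the link between the two imine-like units would be lost in a tight bridged geometry.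

On geometry, the forecaster pictured C2 bridging its old and new partners roughly evenly. It expected the breaking bond to be the shorter of the two, because it judged C6 to be the more tightly held end. The saddle point should then sit in the middle of the path.

On to the calculation, geometry before energy. At the saddle point the reacting atoms C2, C6, C4 and C1 make a ring of four atoms, and the path has a single stage. The optimised structure has C2-C1 measuring 2.00 Å at the transition state; the forecast of 2.20 Å for C2-C1 came out 0.20 Å too long. The old bond starts with C6-C2 measuring 1.53 Å at the reactant end of the path, and the saddle point shows C6-C2 measuring 1.93 Å at the transition state. For this bond, the forecast of 2.10 Å for C6-C2 came out 0.17 Å too long.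

How far have the bonds come? A convention is needed here: by bond order is meant the Wiberg bond order in the IAO basis, by charge the IAO charge, at B3LYP-D3(BJ)/def2-SVP. The computed values are a bond order of 0.47 for C2-C1 at the transition state and a bond order of 0.48 for C6-C2. The two bonds of the backbone show a bond order of 1.39 for C4-C6 and a bond order of 1.24 for C4-C1. In terms of progress, the two forming and breaking bonds have made 50% of their change in bond order on average. Concerning the place of the saddle point on the path, the blind forecast that the transition state would be central holds: this is a central transition state.

Last, the energy. Convention for my later self: the level is M06-2X/def2-TZVP//B3LYP-D3(BJ)/def2-SVP in the gas phase and the energies are given in electronic energy, unless something else is named; a barrier is counted from the minimum at the reactant end of the path. The climb to the saddle point is a barrier in electronic energy above the minimum at the reactant end of the path at M06-2X/def2-TZVP//B3LYP-D3(BJ)/def2-SVP in the gas phase that comes to 84.3 kcal/mol. The blind forecast of 41.0 kcal/mol for the barrier in electronic energy above the minimum at the reactant end of the path at M06-2X/def2-TZVP//B3LYP-D3(BJ)/def2-SVP in the gas phase came out 43.3 kcal/mol too low.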